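I begin with what the forecaster had. It could see the structures, the bonds that change, the level, the medium and the question. It could see no number of the calculation: no energy, no length, no charge. I take the same drawing and read it forward.

The reaction as drawn is `CCC[C:2]#[N+:8][S-:4].c1cc([C:3]#[CH:7])co1>>CCC[c:2]1[n:8][s:4][c:3](-c2ccoc2)[cH:7]1`.

As drawn, from left to right, this step is a 1,3-dipolar cycloaddition of a nitrile sulfide to an alkyne.

Partner A is `CCC[C:2]#[N+:8][S-:4]`, which bears C2, S4 and N8, and partner B is `[CH:7]#[C:3]c1ccoc1`, which bears C3 and C7.

I read partner A from the left. A propyl chain ends at C2. C2 is triple-bonded to N8, which carries a formal plus charge. N8 is joined to S4, which carries a formal minus charge. Now partner B. C7 is the terminal carbon and holds one hydrogen. C3 is its triple-bonded neighbour and carries the furan ring.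

The product is drawn with a five-membered ring. Its ring atoms are C2, N8, S4, C3 and C7. Two bonds form: C2-C7 and S4-C3. The propyl chain stays on C2. The furan ring stays on C3. C2-N8 and C7-C3 are drawn triple on the left and inside the ring on the right. That much is plain from the drawing.

Now I follow the forecaster. The forecaster judged the dipole fragile and high in energy. It expected the alkyne to be a polarized partner with its largest coefficient at C7. The forecaster reasoned that this pairing should make for a ready addition. It expected the dispersion correction to pull the partners together as well. The forecaster reasoned that the two new contacts should differ. It expected C2-C7 to be the more advanced contact, driven by the best orbital match between two carbons. The forecaster expected S4-C3 to be much longer, with a large soft sulfur lagging at the furan-bearing carbon. It reasoned that closing this ring would release a great deal of energy. The forecaster concluded that this release and the long forming distances should put the saddle point early.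

I turn to the calculation. What follows is electronic energy at B3LYP-D3(BJ)/def2-TZVP on geometries from B3LYP-D3(BJ)/def2-SVP in the gas phase wherever nothing else is named, with each barrier counted from the separated molecules.

I fix the two ends of the step. The step has a reaction energy in electronic energy between the separate, relaxed molecules of the two sides at B3LYP-D3(BJ)/def2-TZVP//B3LYP-D3(BJ)/def2-SVP in the gas phase that comes to -77.3 kcal/mol. I ask next what lies between the ends. The path runs in one stage, and the saddle point has a single imaginary frequency of 375i cm-1.

How high is the climb? On the geometries optimised at B3LYP-D3(BJ)/def2-SVP, the saddle point's and those of the minima on both sides, the barrier in electronic energy above the separated molecules in the gas phase comes to 6.8 kcal/mol at B3LYP-D3(BJ)/def2-SVP, 7.0 kcal/mol at B3LYP-D3(BJ)/6-31G(d), 13.2 kcal/mol at M06-2X/def2-TZVP, 12.0 kcal/mol at ωB97M-V/def2-TZVP and 9.6 kcal/mol at B3LYP-D3(BJ)/def2-TZVP. The blind forecast of 12.0 kcal/mol for the barrier in electronic energy above the separated molecules at B3LYP-D3(BJ)/def2-TZVP//B3LYP-D3(BJ)/def2-SVP in the gas phase lies 2.4 kcal/mol over the calculated value.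

What does the climb cost each partner? The electronic distortion energy of partner B at B3LYP-D3(BJ)/def2-SVP in the gas phase, 8.0 kcal/mol, is smaller than that of partner A, 11.8 kcal/mol. The contact between them brings an electronic interaction energy of -13.1 kcal/mol between the two distorted partners at the transition state at B3LYP-D3(BJ)/def2-SVP in the gas phase.

I check the frontier orbitals now. The gap from the HOMO of partner B to the LUMO of partner A at B3LYP-D3(BJ)/def2-SVP, 6.1 eV, is larger than the gap from the HOMO of partner A to the LUMO of partner B at B3LYP-D3(BJ)/def2-SVP, 5.1 eV.

Now the geometry, one contact at a time. I begin with the carbon-carbon contact. The saddle point has C2-C7 measuring 2.24 Å at the transition state. The forecast of 2.22 Å for C2-C7 is 0.02 Å shorter than the calculated value and counts as a hit. The path ends with C2-C7 measuring 1.43 Å at the product end of the path.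

I move to the sulfur contact. The saddle point has S4-C3 measuring 2.90 Å at the transition state. The forecast of 2.60 Å for S4-C3 is 0.30 Å shorter than the calculated value. The path ends with S4-C3 measuring 1.74 Å at the product end of the path.

Next I look at the imaginary mode. Of the stretching of the two forming bonds in the imaginary mode, C2-C7 makes up 83%, and of the stretching of the two forming bonds in the imaginary mode, S4-C3 makes up 17%.

Charges are IAO charges and bond orders are Wiberg bond orders in the IAO basis, at B3LYP-D3(BJ)/def2-SVP. The saddle point has a bond order of 0.25 for C2-C7 at the transition state and a bond order of 0.19 for S4-C3. The two bonds drawn triple on the left stand at a bond order of 2.21 for C2-N8 and a bond order of 2.55 for C7-C3.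

How far along the path is this point? C2-C7 stands at 20% of its change in bond order, and S4-C3 stands at 16% of its change in bond order. On average the two forming bonds stand at 18% of their change in bond order, with a synchronicity of 0.90 at the transition state. The blind forecast that the transition state would be early holds: the saddle point is early.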